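Notes on this step, starting from what is drawn: `c1ccc(O[C:5]([CH:8]=[C:2]=[O:4])=[O:10])cc1.C[C:6]#[CH:3]>>C[c:6]1[o:10][c:5](Oc2ccccc2)[cH:8][c:2](=[O:4])[cH:3]1`. In `c1ccc(O[C:5]([CH:8]=[C:2]=[O:4])=[O:10])cc1` the phenoxy group sits on C5, and C5 also carries the carbonyl oxygen O10. C5 is joined to C8, which has one hydrogen and is bonded to the ketene carbon C2, and O4 sits on C2. In `C[C:6]#[CH:3]` the methyl group sits on C6, while C3 is the terminal carbon with its hydrogen. The product `C[c:6]1[cH:3][c:2](=[O:4])[cH:8][c:5](Oc2ccccc2)[o:10]1` has a six-membered ring. Two bonds form, O10-C6 and C2-C3. As drawn, C5-C8 rises to a double bond, O10-C5 and C2-C8 each drop to a single bond and C6-C3 drops to a double bond.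

The step drawn here, read from left to right, is a [4+2] cycloaddition of an alpha-oxoketene with an alkyne to a 4H-pyran-4-one.

From the structures alone the forecaster reasoned that C2 should be the strongly electrophilic site and that C3 should be the nucleophilic end of the alkyne. It expected C2-C3 to form first while the methyl group would stabilize the positive charge developing on C6. O10 was thought to be a weak nucleophile that would close onto C6 only later. The forecaster concluded that the path would run in two stages through a single transition state. The forecaster judged that the transition state would be central, with one bond largely made and the other barely begun. The forecaster argued that the alkyne would pay for partial loss of its triple bond and that the alpha-oxoketene would give up its cumulene conjugation. It reasoned that both costs should go into the barrier.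

Now the path, and its conventions: barriers are counted from the complex of the two partners; unless something else is named they are given in electronic energy, in the gas phase, at B3LYP-D3(BJ)/def2-SVP. The bond orders are of Wiberg's kind, in the IAO basis and the charges are IAO charges.

Watch O10-C6 and C2-C3 along the stretch: at 1% of the stretch of the path in which the bonds change the electronic energy at B3LYP-D3(BJ)/def2-SVP in the gas phase is 12.1 kcal/mol above the complex of the two partners, with O10-C6 at 2.57 Å (bond order 0.02), C2-C3 at 2.43 Å (0.09).

Where does the transition state lie? The transition state comes at 33% of the stretch of the path in which the bonds change. On its position: the blind forecast that the transition state would be central does not hold: the two forming bonds have made 26% of their change in bond order at the transition state, on average: by that measure (under 40% early, over 60% late) it is early; where it lies on the way, in per cent of the stretch, is another measure.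

Computed for that saddle point is a 26.0 kcal/mol barrier in electronic energy above the complex of the two partners at ωB97M-V/def2-TZVP//B3LYP-D3(BJ)/def2-SVP in the gas phase. Beside it stands a 19.4 kcal/mol barrier in electronic energy above the complex of the two partners at B3LYP-D3(BJ)/def2-SVP in the gas phase. The blind forecast of 27.0 kcal/mol for the barrier in electronic energy above the complex of the two partners at B3LYP-D3(BJ)/def2-SVP in the gas phase came out 7.6 kcal/mol too high.

Which of the two bonds moves first? The blind forecast that C2-C3 would change before O10-C6 along the path holds: along the path C2-C3 changes before O10-C6. C2-C3 reaches half of its change at 37% of the stretch of the path in which the bonds change, and O10-C6 reaches half of its change at 66% of that stretch. As for the shape of the path, the blind forecast that the path would run in two stages does not hold: the path has a single stage.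

Now O10-C6 and C2-C3 again: at 73% of the stretch of the path in which the bonds change the electronic energy at B3LYP-D3(BJ)/def2-SVP in the gas phase is 1.3 kcal/mol below the complex of the two partners, with O10-C6 at 1.86 Å (bond order 0.63), C2-C3 at 1.55 Å (0.93).

The point at 73% of that stretch is not the path's end: its energy stands 43.1 kcal/mol above the minimum at the product end of the path. The calculation gives a reaction energy in electronic energy between the minima at the two ends of the path at B3LYP-D3(BJ)/def2-SVP in the gas phase that comes to -44.4 kcal/mol.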